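`C1C[CH2:6]/[C:2]1=[O+:1]\[O-:5]`

Begin at the reactant end of the path, where every bond still stands as drawn. The molecule is built on a four-membered carbon ring. One ring carbon, C2, carries a chain of two oxygens. C2 is double-bonded to O1, which bears the formal positive charge, and O1 is single-bonded to O5, which bears the formal negative charge. Beside C2 in the ring stands C6, a methylene carbon that holds H6. The two remaining ring carbons are methylene groups on both sides of the arrow, and they carry no labels. The reaction as drawn is `C1C[CH2:6]/[C:2]1=[O+:1]\[O-:5]>>C1C[CH:6]=[C:2]1[O:1][OH:5]`. The step drawn here, read from left to right, is a 1,4-shift of a hydrogen from the syn alkyl group of a carbonyl oxide to its end oxygen.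

Set the two drawings side by side and follow the hydrogen. H6 leaves C6 and sits on O5 in the product, so H6-O5 forms and H6-C6 breaks. The atoms lying between C6 and O5 are C2 and O1. In the drawing, C6-C2 rises to a double bond and C2-O1 drops to a single bond. C6 keeps its other hydrogen, the two oxygens stay joined, and both formal charges are gone from the right-hand side. The ring keeps its four members. What remains open concerns the path between these two drawings.

A note on the numbers: what follows is electronic energy at B3LYP-D3(BJ)/def2-SVP in the gas phase wherever nothing else is named, with each barrier counted from the minimum at the reactant end of the path. For the bonds, charges are IAO charges and bond orders are Wiberg bond orders in the IAO basis.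

Where on the path does the transition state lie? The transition state lies at 38% of the stretch of the path in which the bonds change. How far have the bonds come there? Judged by how far the bond changes have come, the transition state is central. And how high is that saddle point? The climb comes out as a 19.2 kcal/mol barrier in electronic energy above the minimum at the reactant end of the path at B3LYP-D3(BJ)/def2-SVP in the gas phase. Beside it stands a 19.4 kcal/mol barrier in electronic energy above the minimum at the reactant end of the path at ωB97M-V/def2-TZVP//B3LYP-D3(BJ)/def2-SVP in the gas phase. Along the path the bonds change in one stage.

Where does H6 stand once the path has passed the saddle point? 53% into the stretch of the path in which the bonds change, the electronic energy at B3LYP-D3(BJ)/def2-SVP in the gas phase stands at 10.7 kcal/mol above the minimum at the reactant end of the path; H6-O5 is 1.13 Å long (bond order 0.63), H6-C6 is 1.57 Å long (0.22). Stay with H6-O5 and H6-C6: 97% into that stretch the energy stands at -7.7 kcal/mol; H6-O5 is 0.99 Å long (bond order 0.81), H6-C6 is 2.02 Å long (0.04).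

The point at 97% of that stretch is not the path's end: its energy stands 9.6 kcal/mol above the minimum at the product end of the path. The calculation gives a reaction energy of -17.3 kcal/mol in electronic energy between the minima at the two ends of the path at B3LYP-D3(BJ)/def2-SVP in the gas phase.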